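A: Take the structures as drawn. The amino member is `C=[CH:5][C:6](=O)/[C:8](C)=[CH:1]\N`, the hydroxy member `C=[CH:5][C:6](=O)/[C:8](C)=[CH:1]\O`. In both, the vinyl carbon C5 is bonded to the carbonyl carbon C6, C6 to C8, which bears a methyl group, and C8 is double-bonded to C1.

B: And the group that varies?

A: It stands on C1 itself, an atom that receives a new bond. C1-C5 forms and C6-C5 breaks. In the product `C=[CH:5][C@H:1](N)[C:8](C)=[C:6]=O` the vinyl group and the amino group share C1, and the reacting atoms make a ring of four at the saddle point.

B: What would one expect from the swap?

A: The forecaster reasoned that the group on C1 pushes electron density toward C1 while the carbonyl oxygen takes up what C6-C5 releases. It thought nitrogen the stronger donor and the atom that should bear positive charge with greater ease. The amino member was therefore expected to have the lower barrier, with a gap of small size.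

B: Before any energy, the convention.

A: Throughout, energies are given in electronic energy at B3LYP-D3/TZVP in the gas phase, unless something else is named, and a barrier is counted from the reactant as the data set optimised it on its own. The energies are the RGD1 data set's own, at B3LYP-D3/TZVP; the set assigned each saddle point to its reaction with a trained classifier and reports no path followed from any of them at a DFT level; bond orders and charges are ours, at B3LYP-D3(BJ)/def2-SVP on the data set's geometries.

B: Which member, then?

A: On the ranking: the blind forecast that the amino member would have the lower barrier holds: the barrier in electronic energy at B3LYP-D3/TZVP in the gas phase (above the reactant as the data set optimised it on its own) for the hydroxy member, 74.9 kcal/mol, is higher than that for the amino member, 70.4 kcal/mol.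

B: And the size of the difference?

A: The calculation gives it directly: the barrier in electronic energy at B3LYP-D3/TZVP in the gas phase (above the reactant as the data set optimised it on its own) of the hydroxy member lies 4.5 kcal/mol above that of the amino member.

B: Now the saddle points. The varied group stands on C1. I would ask about C1-C5.

A: The words on bond change need their definition: the bond orders are of Wiberg's kind, in the IAO basis, at B3LYP-D3(BJ)/def2-SVP on the data set's geometries. With that said, the two members are about the same in the C1-C5 distance and the mean share of their change in bond order that the two forming and breaking bonds have made, all at the transition state.

B: Then the breaking bond, C6-C5.

A: There the calculation separates the two: C6-C5 at the transition state of the amino member, 1.78 Å, is longer than that bond at the transition state of the hydroxy member, 1.72 Å.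

B: Within each member, how do the two distances compare?

A: For the amino member, C1-C5 at the transition state of the amino member, 1.98 Å, is longer than C6-C5, 1.78 Å. For the hydroxy member, C6-C5 at the transition state of the hydroxy member, 1.72 Å, is shorter than C1-C5, 1.95 Å.

B: How evenly do the bonds change?

A: By the calculation, the synchronicity at the transition state of the hydroxy member, 0.88, is smaller than that at the transition state of the amino member, 0.98. On position, the transition state is central in both members.

B: Where does the product side stand in energy?

A: According to the calculation, the reaction energy in electronic energy at B3LYP-D3/TZVP in the gas phase (between the molecules of the two sides, each as the data set optimised it on its own) for the amino member, 22.6 kcal/mol, and that for the hydroxy member, 21.7 kcal/mol, are about the same.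

B: That leaves the size of the gap against the forecast.

A: On the gap: the blind forecast of 3.0 kcal/mol for the gap by which the amino member would lie below the other, both barriers taken in electronic energy at B3LYP-D3/TZVP in the gas phase (above the reactant as the data set optimised it on its own), came out 1.5 kcal/mol too small, which counts as a hit.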